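In `C[Si](C)(C)CC[CH2:9][N+:1]#[C-:7]>>C[Si](C)(C)CC[CH2:9][C:7]#[N:1]`, the bond C9-C7 has to form and the bond C9-N1 has to break. As drawn, from left to right, this step is a rearrangement of an isocyanide to a nitrile. On the left, the methylene carbon C9 is bonded to N1, which carries the formal positive charge, while C7 at the end of the chain carries the formal negative charge. On the right, C9 is bonded to C7, and N1 stands at the end of the chain. N1 and C7 are triply bonded on both sides as drawn. The trimethylsilyl group and the two methylene groups between silicon and C9 keep all their bonds. So C9 has to pass from N1 to C7.

The saddle point of this step and the minima on both sides were optimised at B3LYP-D3(BJ)/def2-SVP, and every other level named below is a single point on those geometries. How high does the saddle point lie above the reactant, what energy separates the two sides, and how far does each number differ from level to level? Barriers are counted from the reactant at its lowest located minimum; unless something else is named they are given in electronic energy, in the gas phase, at B3LYP-D3(BJ)/def2-SVP. For the passage of C9, the calculation finds a barrier of 43.6 kcal/mol in electronic energy above the reactant at its lowest located minimum at B3LYP-D3(BJ)/def2-SVP in the gas phase. Between the two sides stands a reaction energy of -19.9 kcal/mol in electronic energy between the separate, relaxed molecules of the two sides at B3LYP-D3(BJ)/def2-SVP in the gas phase.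

The first single point keeps the density functional of the optimisation and changes the basis set alone. It yields a barrier of 39.9 kcal/mol in electronic energy above the reactant at its lowest located minimum at B3LYP-D3(BJ)/def2-TZVP//B3LYP-D3(BJ)/def2-SVP in the gas phase. For the two sides it has a reaction energy of -21.3 kcal/mol in electronic energy between the separate, relaxed molecules of the two sides at B3LYP-D3(BJ)/def2-TZVP//B3LYP-D3(BJ)/def2-SVP in the gas phase. Going from B3LYP-D3(BJ)/def2-SVP to B3LYP-D3(BJ)/def2-TZVP//B3LYP-D3(BJ)/def2-SVP, in electronic energy in the gas phase, lowers the barrier, counted from the reactant at its lowest located minimum, by 3.7 kcal/mol.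

Next come three levels that share a second functional, each with its own basis set. The first of them, with the basis set of the optimisation, yields a barrier of 44.6 kcal/mol in electronic energy above the reactant at its lowest located minimum at ωB97X-D/def2-SVP//B3LYP-D3(BJ)/def2-SVP in the gas phase. The two sides then stand at a reaction energy of -19.7 kcal/mol in electronic energy between the separate, relaxed molecules of the two sides at ωB97X-D/def2-SVP//B3LYP-D3(BJ)/def2-SVP in the gas phase. The second of the three has a barrier of 40.3 kcal/mol in electronic energy above the reactant at its lowest located minimum at ωB97X-D/def2-TZVP//B3LYP-D3(BJ)/def2-SVP in the gas phase. Its figure for the two sides is a reaction energy of -21.1 kcal/mol in electronic energy between the separate, relaxed molecules of the two sides at ωB97X-D/def2-TZVP//B3LYP-D3(BJ)/def2-SVP in the gas phase. Going from B3LYP-D3(BJ)/def2-SVP to ωB97X-D/def2-TZVP//B3LYP-D3(BJ)/def2-SVP, in electronic energy in the gas phase, lowers the barrier, counted from the reactant at its lowest located minimum, by 3.3 kcal/mol. The third of the three has a barrier of 40.0 kcal/mol in electronic energy above the reactant at its lowest located minimum at ωB97X-D/6-311+G(d,p)//B3LYP-D3(BJ)/def2-SVP in the gas phase. For the two sides it has a reaction energy of -21.4 kcal/mol in electronic energy between the separate, relaxed molecules of the two sides at ωB97X-D/6-311+G(d,p)//B3LYP-D3(BJ)/def2-SVP in the gas phase. Going from B3LYP-D3(BJ)/def2-SVP to ωB97X-D/6-311+G(d,p)//B3LYP-D3(BJ)/def2-SVP, in electronic energy in the gas phase, lowers the barrier, counted from the reactant at its lowest located minimum, by 3.5 kcal/mol.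

The remaining level pairs a third functional with the basis set just used. The saddle point there stands at a barrier of 38.8 kcal/mol in electronic energy above the reactant at its lowest located minimum at M06-2X/6-311+G(d,p)//B3LYP-D3(BJ)/def2-SVP in the gas phase. The two sides come out at a reaction energy of -20.3 kcal/mol in electronic energy between the separate, relaxed molecules of the two sides at M06-2X/6-311+G(d,p)//B3LYP-D3(BJ)/def2-SVP in the gas phase. Going from B3LYP-D3(BJ)/def2-SVP to M06-2X/6-311+G(d,p)//B3LYP-D3(BJ)/def2-SVP, in electronic energy in the gas phase, lowers the barrier, counted from the reactant at its lowest located minimum, by 4.8 kcal/mol.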